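Notes to self on the carbon dioxide loss from the bridged lactone `CO[C:4]1=[C:10](C)[C@@H:6]2[CH:11]=[C:5](C)[C@H:7]1[O:1][C:3]2=O`.

Start with what sits where. C4 carries the methoxy group and is double-bonded to C10, which carries a methyl group. C5 carries the other methyl group and is double-bonded to C11, which has only a hydrogen. The two bridgehead carbons are C6 and C7, each with one hydrogen. C6 is joined to C10, to C11 and to the carbonyl carbon C3. C7 is joined to C4, to C5 and to the ring oxygen O1. O1 and C3 are bonded to each other, so the lactone unit spans the carbon ring from C7 to C6.

The products are `CO[c:4]1[cH:7][c:5](C)[cH:11][cH:6][c:10]1C` and `O=[C:3]=[O:1]`. To get there, C6-C3 breaks and C7-O1 breaks; those are the two bonds that are cut, and no new bond forms. O1-C3 rises to a double bond as the bridge leaves as the small molecule. The six carbons C4, C10, C6, C11, C5 and C7 stay behind as the benzene ring of the arene, with the methoxy group still on C4 and the methyl groups still on C10 and C5.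

Questions I want answered. How high is the barrier for cutting both bridge bonds in the same step? What is the reaction energy? And how does the barrier number depend on the level named beside it, when all structures stay as optimised at the geometry's own level?

Convention before any energy: what follows is electronic energy at B3LYP-D3(BJ)/def2-SVP in the gas phase wherever nothing else is named, with each barrier counted from the reactant at its lowest located minimum. For the geometry's own level the calculation finds a 15.6 kcal/mol barrier in electronic energy above the reactant at its lowest located minimum at B3LYP-D3(BJ)/def2-SVP in the gas phase. The reaction energy at that same level is a -47.9 kcal/mol reaction energy in electronic energy between the separate, relaxed molecules of the two sides at B3LYP-D3(BJ)/def2-SVP in the gas phase.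

Now the single points, taken one name after another. The other split-valence basis with the dispersion term kept comes out as a 15.0 kcal/mol barrier in electronic energy above the reactant at its lowest located minimum at B3LYP-D3(BJ)/6-31G(d)//B3LYP-D3(BJ)/def2-SVP in the gas phase. As for the shift, set against B3LYP-D3(BJ)/def2-SVP, B3LYP-D3(BJ)/6-31G(d)//B3LYP-D3(BJ)/def2-SVP moves the barrier, counted from the reactant at its lowest located minimum, by 0.6 kcal/mol, which counts as about the same, both in electronic energy in the gas phase. With the dispersion term left off, the result is a 15.4 kcal/mol barrier in electronic energy above the reactant at its lowest located minimum at B3LYP/6-31G(d)//B3LYP-D3(BJ)/def2-SVP in the gas phase. Here set against B3LYP-D3(BJ)/def2-SVP, B3LYP/6-31G(d)//B3LYP-D3(BJ)/def2-SVP moves the barrier, counted from the reactant at its lowest located minimum, by 0.2 kcal/mol, which counts as about the same, both in electronic energy in the gas phase.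

Next the two triple-zeta levels. One of them has a 17.7 kcal/mol barrier in electronic energy above the reactant at its lowest located minimum at PBE0-D3(BJ)/def2-TZVP//B3LYP-D3(BJ)/def2-SVP in the gas phase. Its reaction energy is a -44.2 kcal/mol reaction energy in electronic energy between the separate, relaxed molecules of the two sides at PBE0-D3(BJ)/def2-TZVP//B3LYP-D3(BJ)/def2-SVP in the gas phase. For the shift, set against B3LYP-D3(BJ)/def2-SVP, PBE0-D3(BJ)/def2-TZVP//B3LYP-D3(BJ)/def2-SVP raises the barrier, counted from the reactant at its lowest located minimum, by 2.2 kcal/mol, both in electronic energy in the gas phase. The remaining level yields a 20.5 kcal/mol barrier in electronic energy above the reactant at its lowest located minimum at ωB97M-V/def2-TZVP//B3LYP-D3(BJ)/def2-SVP in the gas phase, and its reaction energy is a -44.1 kcal/mol reaction energy in electronic energy between the separate, relaxed molecules of the two sides at ωB97M-V/def2-TZVP//B3LYP-D3(BJ)/def2-SVP in the gas phase. Set against B3LYP-D3(BJ)/def2-SVP, ωB97M-V/def2-TZVP//B3LYP-D3(BJ)/def2-SVP raises the barrier, counted from the reactant at its lowest located minimum, by 4.9 kcal/mol, both in electronic energy in the gas phase.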